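Student: When somebody quotes "the barrier" of this cycloaddition, which number do they mean?

Tutor: Start with the structures. The diene `[CH2:7]=[CH:4]/[CH:9]=[CH:1]/OC` carries a methoxy group on its end carbon C1, and its other end, C7, is a plain methylene. The alkene `[CH2:8]=[CH:3]C=O` has a formyl group on C3 and a free methylene end at C8. The new bonds are C7-C8 and C1-C3, and the reacting atoms make a ring of six at the transition state, which is endo. In the product `CO[C@H]1C=CCC[C@H]1C=O` the methoxy and formyl groups stand on neighbouring ring carbons.

From these structures the forecaster reasoned that the methoxy group pushes electron density into the diene and that the formyl group pulls it out of the alkene. It reasoned that this pairing should bring the frontier orbitals of the partners closer, so the barrier should lie below that of an unsubstituted pair. For the reaction energy it expected a strong release from turning two pi bonds into two sigma bonds, and it thought that lost conjugation in both partners would offset a small part.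

Now a convention is needed: energies are given in electronic energy at ωB97M-V/def2-TZVP//B3LYP-D3(BJ)/def2-SVP in the gas phase, unless something else is named, and a barrier is counted from the separated molecules. For this saddle point the calculation gives a barrier of 15.0 kcal/mol in electronic energy above the separated molecules at ωB97M-V/def2-TZVP//B3LYP-D3(BJ)/def2-SVP in the gas phase. The blind forecast of 14.0 kcal/mol for the barrier in electronic energy above the separated molecules at ωB97M-V/def2-TZVP//B3LYP-D3(BJ)/def2-SVP in the gas phase was 1.0 kcal/mol too low, which counts as a hit. The product side lies at a -39.9 kcal/mol reaction energy in electronic energy between the separate, relaxed molecules of the two sides at ωB97M-V/def2-TZVP//B3LYP-D3(BJ)/def2-SVP in the gas phase. On that second quantity, the blind forecast of -37.0 kcal/mol for the reaction energy in electronic energy between the separate, relaxed molecules of the two sides at ωB97M-V/def2-TZVP//B3LYP-D3(BJ)/def2-SVP in the gas phase was 2.9 kcal/mol too high.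

The same saddle point can be quoted in other kinds of energy. With vibrations in their ground state one has a barrier of 17.3 kcal/mol in electronic energy with zero-point energy above the separated molecules at ωB97M-V/def2-TZVP//B3LYP-D3(BJ)/def2-SVP in the gas phase. The thermal terms then lead to a barrier of 16.3 kcal/mol in enthalpy above the separated molecules at ωB97M-V/def2-TZVP//B3LYP-D3(BJ)/def2-SVP in the gas phase. The free energy of activation is the free-energy difference between the saddle point and the starting molecules, the quantity that enters the rate constant. Here it comes out as a barrier of 30.1 kcal/mol in free energy (harmonic, 1 atm) above the separated molecules at ωB97M-V/def2-TZVP//B3LYP-D3(BJ)/def2-SVP in the gas phase. Treating the low modes differently yields a barrier of 30.6 kcal/mol in free energy (low modes after Grimme, 1 atm) above the separated molecules at ωB97M-V/def2-TZVP//B3LYP-D3(BJ)/def2-SVP in the gas phase. Changing the standard state leaves a barrier of 28.2 kcal/mol in free energy (harmonic, 1 M) above the separated molecules at ωB97M-V/def2-TZVP//B3LYP-D3(BJ)/def2-SVP in the gas phase.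

Last, the functional and basis set can be changed while the geometries stay: on the geometries optimised at B3LYP-D3(BJ)/def2-SVP, the saddle point's and those of the minima on both sides, the barrier in electronic energy above the separated molecules in the gas phase comes to 7.4 kcal/mol at B3LYP-D3(BJ)/def2-SVP, 11.5 kcal/mol at B3LYP-D3(BJ)/def2-TZVP, 13.8 kcal/mol at M06-2X/def2-TZVP, 15.0 kcal/mol at ωB97X-D/def2-TZVP and 15.0 kcal/mol at ωB97M-V/def2-TZVP.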